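Bonds to make and break, read off `O=[c:7]1[o:2][n:5][c:3](-[c:9]2ccc(-c3ccccc3F)cc2)[o:1]1>>O=[C:7]=[O:2].Fc1ccccc1-c1cc[c:9]([N:5]=[C:3]=[O:1])cc1`: C9-N5 forms, while C9-C3, N5-O2 and C7-O1 break.

As drawn, from left to right, this step is a loss of carbon dioxide from a dioxazolone to an isocyanate (the Lossen type).

Now atom by atom, for when I come back to this. The reactant `O=[c:7]1[o:2][n:5][c:3](-[c:9]2ccc(-c3ccccc3F)cc2)[o:1]1` holds a five-membered ring, and walking round it gives C7, O2, N5, C3, O1 and back to C7. C7 carries a carbonyl oxygen outside the ring. That oxygen has no label, and none of its bonds is on my list of changes. The ring comes apart at two places, N5-O2 and C7-O1. Those two cuts release C7 with O2 and the carbonyl oxygen as carbon dioxide, `O=[C:7]=[O:2]`, and O2-C7 rises to a double bond.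

What remains is C3, O1, N5 and the aryl group. In the reactant, C3 is joined to O1, N5 and C9. C9-C3 breaks and C9-N5 forms, which moves the aryl group from C3 to N5 in the same step. C3-O1 rises to a double bond. The isocyanate `[O:1]=[C:3]=[N:5][c:9]1ccc(-c2ccccc2F)cc1` then has the chain C9, N5, C3, O1, ending in O1.

Next, what sits on the reacting atoms. N5 carries no substituent in the reactant: its two neighbours are C3 and O2. O1 and O2 are ring oxygens, each with two ring neighbours. The ring therefore has two things attached to it, the carbonyl oxygen on C7 and the aryl group on C3. C9 is a carbon of a benzene ring. The two ring carbons next to C9 each carry a hydrogen, and the carbon para to C9 carries a second benzene ring. That second ring has a fluorine ortho to the bond joining the two rings, and none of its atoms is a reacting atom. The whole biaryl unit passes from the reactant into the isocyanate with its own bonds as drawn. None of the three species is drawn with a formal charge.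

Energies are electronic, at B3LYP-D3(BJ)/def2-SVP in the gas phase, counted from the minimum at the reactant end of the path; how far a bond has come means the share made of its change in Wiberg bond order between the path's two ends.

The barrier comes to 42.2 kcal/mol, the reaction energy to -45.6 kcal/mol.

At the saddle point C9-N5 measures 2.13 Å (bond order 0.18), C9-C3 measures 1.53 Å (bond order 0.85), N5-O2 measures 1.95 Å (bond order 0.34) and C7-O1 measures 2.06 Å (bond order 0.24).

At the saddle point the four forming and breaking bonds have come 45% of their way on the mean; its class, 206 steps computed alike, has a median of 45%, with eight of ten from 44% to 46%: this step lies at that median.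

Up to a reaction energy of -46.1 kcal/mol, their median, these steps make up the more downhill half, with saddle points at a median of 45%; the other half at 45%: within a point of each other: in this class the two halves do not part; this step is of the less downhill half.

From class to class: of the 116 classes computed alike, the third whose median reaction energies are the most downhill (-107.7 kcal/mol to -31.9 kcal/mol) has its classes' saddle points at a median of 27%, the middle third 40%, the third at the uphill end (-6.0 kcal/mol to +37.8 kcal/mol) 51%; this step's class, at -46.1 kcal/mol, is of the first third; for related steps textbooks know this direction, the more downhill the earlier the saddle point, as the Hammond postulate.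

Within one point of the median of this step's class: there lie eight of ten or more of its steps, and so much a next step of the class has to allow for.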